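Look at the groups on the reacting atoms as you read the step as drawn: `COC(OC)/[N:5]=[C:1](\C)[O:3][C:8](C)=O>>COC(OC)[N:5]([C:1](C)=[O:3])[C:8](C)=O`. As drawn, from left to right, this step is a Mumm rearrangement. What does N5 carry in the reactant? It carries a dimethoxymethyl group, a carbon with two methoxy groups and one hydrogen, and it is double-bonded to C1. And C1? It bears a methyl group and O3, and O3 is single-bonded to C8. What is C8, then? It is the carbonyl carbon of an acetyl group, with its own methyl group and a doubly bonded oxygen. You are looking at an open-chain isoimide. Which bonds change? At C8, the O3-C8 bond breaks and the N5-C8 bond forms. In the same step, C1-N5 drops to a single bond and C1-O3 rises to a double bond. What is new in the product? It is an imide: N5 now bears three carbons through single bonds, namely the dimethoxymethyl carbon, C1 and C8, while C1 bears O3 as its carbonyl oxygen. In this class one molecule passes through the saddle point; its barriers here are measured from the reactant at its lowest located minimum, at B3LYP-D3(BJ)/def2-SVP, gas phase, on that level's own geometries and harmonic frequencies. To the electronic barrier is added the change in zero-point energy, the energy that a molecule's vibrations keep even at absolute zero. The correction of -0.8 kcal/mol carries this step's electronic barrier, 15.7 kcal/mol, to the barrier with zero-point energy, 14.9 kcal/mol. -0.8 kcal/mol is the median correction over 155 of the class's steps, and -1.1 kcal/mol to -0.6 kcal/mol holds four in five of them; the step told here lies inside that range. An estimate for a further step of the class: its electronic barrier with 0.8 kcal/mol taken off, give or take 0.3 kcal/mol; at least four counted steps in five bear that out. Applied here the rule yields 14.9 kcal/mol, the calculation 14.9 kcal/mol; that leaves 0.0 kcal/mol, which is inside the margin.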